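Notes to self on the azide and acrylate fork. Start with the drawing. The azide `Clc1cccc([N:5]=[N+:6]=[N-:7])c1` is a chain of three nitrogens. N5 carries the aryl ring, which has its chlorine meta to the azide group, N6 sits in the middle, and N7 is the bare terminal atom. The alkene `COC(=O)[CH:1]=[CH2:4]` has the methyl ester group on C1, and its other alkene carbon, C4, is a plain methylene end. So each partner has one end with a substituent and one end without, and the ends can pair in two ways.

Each pairing closes a five-membered ring by forming two bonds in the same step. One way round is the path called substituted carbon at substituted nitrogen: `Clc1cccc([N:5]=[N+:6]=[N-:7])c1.COC(=O)[CH:1]=[CH2:4]>>COC(=O)[C@@H:1]1[N:5](c2cccc(Cl)c2)[N:6]=[N:7][CH2:4]1`. Here N5-C1 forms and N7-C4 forms, giving `COC(=O)[C@H]1CN=NN1c1cccc(Cl)c1`, where the ester-bearing carbon is bonded directly to the aryl-bearing nitrogen. The other way round is the path called substituted carbon at terminal nitrogen: `Clc1cccc([N:5]=[N+:6]=[N-:7])c1.COC(=O)[CH:1]=[CH2:4]>>COC(=O)[C@@H:1]1[N:7]=[N:6][N:5](c2cccc(Cl)c2)[CH2:4]1`. Here N5-C4 forms and N7-C1 forms, giving `COC(=O)[C@H:1]1[CH2:4][N:5](c2cccc(Cl)c2)[N:6]=[N:7]1`, where the methylene carbon sits on the aryl-bearing nitrogen and the ester-bearing carbon sits on the terminal one. On both paths C1-C4 drops to a single bond and N5-N6 drops to a single bond.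

From the structures alone, what should happen? The forecaster mistakenly reasoned that N7 would carry the larger share of the occupied frontier density, which in an azide lies on the substituted nitrogen, here N5. It reasoned that the ester would polarize the double bond and leave C4 with the largest unoccupied frontier coefficient. On the mistaken premise about the azide, matching large to large would pair N7 with C4 and N5 with C1. The forecaster thought that the aryl ring and the ester on adjacent atoms would be the price of that pairing. The forecaster judged that price to be moderate. The forecaster argued that electronic matching would usually outweigh it in a cycloaddition of this kind. The forecaster expected that the substituted carbon at substituted nitrogen path would have the lower barrier.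

Here the level is ωB97M-V/def2-TZVP//B3LYP-D3(BJ)/def2-SVP in the gas phase, energies are told in electronic energy and a barrier is measured from the separated molecules, save where something else is named. The blind forecast that the substituted carbon at substituted nitrogen path would have the lower barrier does not hold: the barrier in electronic energy above the separated molecules at ωB97M-V/def2-TZVP//B3LYP-D3(BJ)/def2-SVP in the gas phase on the substituted carbon at terminal nitrogen path, 16.2 kcal/mol, and that on the substituted carbon at substituted nitrogen path, 15.6 kcal/mol, are about the same.

Written as a gap, the barrier in electronic energy above the separated molecules at ωB97M-V/def2-TZVP//B3LYP-D3(BJ)/def2-SVP in the gas phase of the substituted carbon at substituted nitrogen path and that of the substituted carbon at terminal nitrogen path lie 0.6 kcal/mol apart, which counts as about the same. The substituted carbon at substituted nitrogen path and the substituted carbon at terminal nitrogen path lie too close to name a winner.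

Now the products against the starting molecules. The reaction energy in electronic energy between the separate, relaxed molecules of the two sides at ωB97M-V/def2-TZVP//B3LYP-D3(BJ)/def2-SVP in the gas phase on the substituted carbon at terminal nitrogen path, -28.7 kcal/mol, and that on the substituted carbon at substituted nitrogen path, -29.0 kcal/mol, are about the same.

Next, the transition states themselves. On each path the reacting atoms form a ring of five atoms. The carbonyl group on C1 is s-cis on both paths: its oxygen is on the same side of its bond to C1 as the double bond between C1 and C4. The bond orders are of Wiberg's kind, in the IAO basis and the charges are IAO charges, at B3LYP-D3(BJ)/def2-SVP. On where the saddle points stand along their paths, the transition state is early in both paths. The two paths are about the same in the mean share of their change in bond order that the two forming bonds have made and the charge on N7, all at the transition state.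

That leaves the differences. How evenly do the two new bonds form on each path? The synchronicity at the transition state of the substituted carbon at substituted nitrogen path, 0.81, is smaller than that at the transition state of the substituted carbon at terminal nitrogen path, 0.92.

Then the charges, one atom at a time. At the aryl-bearing nitrogen, the charge on N5 at the transition state of the substituted carbon at terminal nitrogen path, -0.15 e, is more positive than that at the transition state of the substituted carbon at substituted nitrogen path, -0.18 e. The alkene carbons are worth a line of their own. They hold -0.16 e on C1 at the transition state of the substituted carbon at substituted nitrogen path and -0.25 e on C4. Those two atoms hold -0.21 e on C1 at the transition state of the substituted carbon at terminal nitrogen path and -0.21 e on C4.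

For the method that built the geometries, the barrier in electronic energy above the separated molecules at B3LYP-D3(BJ)/def2-SVP in the gas phase on the substituted carbon at substituted nitrogen path, 8.6 kcal/mol, is lower than that on the substituted carbon at terminal nitrogen path, 10.6 kcal/mol.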